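The reacting atoms in `O=C1CC[N+:7](=[CH2:3])[N-:4]1.c1coc(C[C:6]#[CH:2])n1>>O=C1CC[N:7]2[CH2:3][CH:2]=[C:6](Cc3ncco3)[N:4]12` have their neighbours in plain sight. The left-hand molecule is a five-membered ring with two adjacent nitrogens. N4 carries the formal negative charge and sits directly on the ring carbonyl. N7 carries the formal positive charge and the exocyclic methylene C3. The other molecule is a terminal alkyne: C2 bears only its hydrogen, and C6 bears a methylene group that links it to an oxazole ring. As drawn, C3-C2 forms and N4-C6 forms. C3-N7 drops to a single bond, and C2-C6 ends as a double bond. The product is a pair of fused five-membered rings.

The step drawn here, read from left to right, is a 1,3-dipolar cycloaddition of an azomethine imine to an alkyne.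

The forecaster reasoned that the carbonyl delocalises the charge on N4 and would leave the dipole less reactive. It reasoned that an unactivated terminal alkyne should be a poor dipolarophile. The forecaster expected those two points to decide the barrier. The forecaster reasoned that two new bonds replace one alkyne pi bond and the weak carbon-nitrogen pi bond. That should make the reaction energy strongly negative. The lost delocalisation of the dipole should temper this somewhat.

What, then, does the barrier come to? Throughout, unless something else is named, barriers are counted from the separated molecules and given in electronic energy, in the gas phase, at ωB97M-V/def2-TZVP//B3LYP-D3(BJ)/def2-SVP. The calculation finds a barrier of 4.5 kcal/mol at ωB97M-V/def2-TZVP//B3LYP-D3(BJ)/def2-SVP in the gas phase, in electronic energy, above the separated molecules. The blind forecast of 17.0 kcal/mol for the barrier in electronic energy above the separated molecules at ωB97M-V/def2-TZVP//B3LYP-D3(BJ)/def2-SVP in the gas phase turned out 12.5 kcal/mol too high.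

Zero-point energy comes in next, with a barrier of 5.9 kcal/mol at ωB97M-V/def2-TZVP//B3LYP-D3(BJ)/def2-SVP in the gas phase, in electronic energy with zero-point energy, above the separated molecules. For enthalpy the figure is a barrier of 5.1 kcal/mol at ωB97M-V/def2-TZVP//B3LYP-D3(BJ)/def2-SVP in the gas phase, in enthalpy, above the separated molecules. Free energy brings in a barrier of 20.3 kcal/mol at ωB97M-V/def2-TZVP//B3LYP-D3(BJ)/def2-SVP in the gas phase, in free energy (harmonic, 1 atm), above the separated molecules. Going from electronic energy to free energy (harmonic, 1 atm) at B3LYP-D3(BJ)/def2-SVP in the gas phase raises the barrier, counted from the separated molecules, by 15.8 kcal/mol. With the low modes treated after Grimme, there is a barrier of 20.3 kcal/mol at ωB97M-V/def2-TZVP//B3LYP-D3(BJ)/def2-SVP in the gas phase, in free energy (low modes after Grimme, 1 atm), above the separated molecules.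

The standard state fixes the concentration at which each partner is counted, and for dissolved molecules that is a fixed molarity rather than a fixed pressure. On that footing the calculation has a barrier of 18.5 kcal/mol at ωB97M-V/def2-TZVP//B3LYP-D3(BJ)/def2-SVP in the gas phase, in free energy (harmonic, 1 M), above the separated molecules. The same choice with the Grimme low modes comes to a barrier of 18.4 kcal/mol at ωB97M-V/def2-TZVP//B3LYP-D3(BJ)/def2-SVP in the gas phase, in free energy (low modes after Grimme, 1 M), above the separated molecules.

All of these count from the separated molecules. The path itself starts at a minimum, the complex of the two partners. Counted from there, the climb is a barrier of 15.6 kcal/mol at ωB97M-V/def2-TZVP//B3LYP-D3(BJ)/def2-SVP in the gas phase, in electronic energy, above the complex of the two partners. In free energy the same start gives a barrier of 17.7 kcal/mol at ωB97M-V/def2-TZVP//B3LYP-D3(BJ)/def2-SVP in the gas phase, in free energy (harmonic, 1 atm), above the complex of the two partners.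

Now to where the step leads. The path closes with a -50.5 kcal/mol reaction energy at ωB97M-V/def2-TZVP//B3LYP-D3(BJ)/def2-SVP in the gas phase, in electronic energy, between the minima at the two ends of the path. The calculation also has a -50.4 kcal/mol reaction energy at B3LYP-D3(BJ)/def2-SVP in the gas phase, in electronic energy, between the minima at the two ends of the path. The separate molecules come out with a -61.7 kcal/mol reaction energy at ωB97M-V/def2-TZVP//B3LYP-D3(BJ)/def2-SVP in the gas phase, in electronic energy, between the separate, relaxed molecules of the two sides. The blind forecast of -48.0 kcal/mol for the reaction energy in electronic energy between the separate, relaxed molecules of the two sides at ωB97M-V/def2-TZVP//B3LYP-D3(BJ)/def2-SVP in the gas phase turned out 13.7 kcal/mol too high.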